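In the alkyne `FC(F)C[C:3]#[CH:4]` the two carbons of the triple bond carry different groups: C3 bears the difluoroethyl group, whose methylene carbon is bonded directly to C3 and carries the carbon with the two fluorines, while C4 bears only a hydrogen. In the partner `[CH:8]#[N+:5][NH-:6]` a chain of three heavy atoms runs from C8, which bears a hydrogen and is triple-bonded to N5, through N5, with its formal positive charge, to N6, which bears a hydrogen and a formal negative charge. C8 and N6 are the two ends of this chain, and each end must bond to one of the two alkyne carbons. N5 stands in the middle of the chain and gains no new bond partner. There are two ways to pair the atoms, and each path is named by the place of the substituted carbon. The path with the substituted carbon at nitrogen is drawn as `[CH:8]#[N+:5][NH-:6].FC(F)C[C:3]#[CH:4]>>FC(F)C[c:3]1[nH:6][n:5][cH:8][cH:4]1`: C8-C4 and N6-C3 form, and the product `FC(F)C[c:3]1[cH:4][cH:8][n:5][nH:6]1` has C3 bonded to N6. The path with the substituted carbon at carbon is drawn as `[CH:8]#[N+:5][NH-:6].FC(F)C[C:3]#[CH:4]>>FC(F)C[c:3]1[cH:8][n:5][nH:6][cH:4]1`: C8-C3 and N6-C4 form, and the product `FC(F)C[c:3]1[cH:8][n:5][nH:6][cH:4]1` has C3 bonded to C8 and C4. On each path two bonds form and a ring of five atoms closes. The hydrogens on C8, N6 and C4 stay in place, and the difluoroethyl group is carried along unchanged.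

The forecaster reasoned that C8 would be the more nucleophilic end and carry the larger coefficient in the filled frontier orbital. It reasoned that C4 should carry the larger coefficient in the empty frontier orbital of the alkyne. Best overlap should then pair C8 with C4. The forecaster thought that the difluoroethyl group would stay clear of C8 and its hydrogen at the nitrogen end. It reasoned that the fluorines would polarise the empty orbital toward C4 and reinforce the same pairing. The forecaster expected that the path forming C8-C4 and N6-C3 would have the lower barrier. The forecaster judged that the gap between the two barriers would be clear but moderate.

The setting, unless another is named: electronic energy, ωB97M-V/def2-TZVP//B3LYP-D3(BJ)/def2-SVP, the gas phase, with a barrier measured from the separated molecules. The blind forecast that the substituted carbon at nitrogen path would have the lower barrier holds: the barrier in electronic energy above the separated molecules at ωB97M-V/def2-TZVP//B3LYP-D3(BJ)/def2-SVP in the gas phase on the substituted carbon at nitrogen path, 8.2 kcal/mol, is lower than that on the substituted carbon at carbon path, 9.4 kcal/mol. As for the size of the gap, the blind forecast of 2.0 kcal/mol for the gap by which the substituted carbon at nitrogen path would lie below the other, both barriers taken in electronic energy above the separated molecules at ωB97M-V/def2-TZVP//B3LYP-D3(BJ)/def2-SVP in the gas phase, came out 0.8 kcal/mol too large, which counts as a hit. The substituted carbon at nitrogen path is favoured over the substituted carbon at carbon path, of the paths computed. In the calculation, the barrier in electronic energy above the separated molecules at ωB97M-V/def2-TZVP//B3LYP-D3(BJ)/def2-SVP in the gas phase of the substituted carbon at carbon path lies 1.2 kcal/mol above that of the substituted carbon at nitrogen path. Alongside this stands a second pair of barriers: the barrier in electronic energy above the separated molecules at B3LYP-D3(BJ)/def2-SVP in the gas phase on the substituted carbon at carbon path, 6.6 kcal/mol, is higher than that on the substituted carbon at nitrogen path, 4.5 kcal/mol. On the side of the products, the reaction energy in electronic energy between the separate, relaxed molecules of the two sides at ωB97M-V/def2-TZVP//B3LYP-D3(BJ)/def2-SVP in the gas phase on the substituted carbon at carbon path, -111.6 kcal/mol, is higher than that on the substituted carbon at nitrogen path, -113.0 kcal/mol.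

The transition states come next; the bond orders are of Wiberg's kind, in the IAO basis and the charges are IAO charges, at B3LYP-D3(BJ)/def2-SVP. At each of them the reacting atoms form a ring of five atoms. The transition state is early in both paths. Two quantities describe the forming bonds at each saddle point: the mean progress they have made and how evenly they share it. How far have they come? The mean share of their change in bond order that the two forming bonds have made at the transition state of the substituted carbon at nitrogen path, 16%, and that at the transition state of the substituted carbon at carbon path, 17%, are about the same. And how even is the sharing? The synchronicity at the transition state of the substituted carbon at nitrogen path, 0.83, is smaller than that at the transition state of the substituted carbon at carbon path, 0.96. C8-C3 and N6-C4 are about equally far along at the transition state of the substituted carbon at carbon path.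

Now the charges, atom by atom, beginning with the carbons. The saddle point with the substituted carbon at nitrogen carries -0.13 e on C8 at the transition state of the substituted carbon at nitrogen path, -0.23 e on C4 and -0.02 e on C3. The rival saddle point carries -0.15 e on C8 at the transition state of the substituted carbon at carbon path, -0.21 e on C4 and -0.06 e on C3. The remaining chain end is N6: the charge on N6 at the transition state of the substituted carbon at carbon path, -0.34 e, is more positive than that at the transition state of the substituted carbon at nitrogen path, -0.39 e. Does the charge on N6 go along with the barrier in this pair?

In this pair the lower barrier in electronic energy above the separated molecules at ωB97M-V/def2-TZVP//B3LYP-D3(BJ)/def2-SVP in the gas phase goes with the more negative charge on N6 at the transition state.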